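What does the transition state of this rearrangement look like, and how high is its barrier?

Let us begin with what the forecaster had in front of it: the structures, the bonds that change, the level, the medium and the task of naming a barrier and a geometry. It had no number from the calculation, neither an energy nor a length. The reaction it was shown, with labels on the reacting atoms, is `Fc1cc(F)c[c:9]([C:1](=[O:6])[N-:2][Br:5])c1>>Fc1cc(F)c[c:9]([N:2]=[C:1]=[O:6])c1.[Br-:5]`. As drawn, from left to right, this step is a Hofmann rearrangement of an N-haloamide anion to an isocyanate and a halide ion.

Read the left side slowly. C1 carries O6, the ring carbon C9 and the negatively charged nitrogen N2, and N2 carries Br5. The ring bears two fluorine atoms, and neither of them stands next to C9. Now read the right side. N2 sits between C9 and C1, C1 is doubly bonded to both N2 and O6, and Br5 stands alone as bromide. So the aryl ring has moved from carbon to nitrogen: C9-N2 forms, C9-C1 breaks, N2-Br5 breaks, and C1-N2 rises to a double bond.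

Here is how the forecaster argued from that drawing. The forecaster reasoned that the two fluorine atoms would draw electron density out of the ring. It expected C9 to bear partial positive character as it bridged C1 and N2. The forecaster thought that this would make the ring a poorer migrating group and would nudge the barrier upward. On the other side the forecaster argued that the anionic nitrogen would push strongly toward the loss of bromide. Bromide should be a good leaving group, and the forecaster assumed that the continuum model would stabilise the departing anion. From these opposing pulls the forecaster inferred a figure for the barrier.

For the geometry the forecaster pictured C9 bridging C1 and N2. It expected C9-C1 to be stretched but far from broken. The forecaster reasoned that C9-N2 would be long because the nitrogen would only be beginning to bind the migrating carbon. The forecaster concluded that the transition state would be central.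

Now we can turn to the calculation, taking the energy to begin with. What follows is electronic energy at M06-2X/def2-TZVP on geometries from B3LYP-D3(BJ)/ma-def2-SVP (with p functions on hydrogen) in a conductor-like polarizable continuum model of water wherever nothing else is named, with each barrier counted from the minimum at the reactant end of the path; the geometries were optimised in that medium too. The step faces a barrier in electronic energy above the minimum at the reactant end of the path at M06-2X/def2-TZVP//B3LYP-D3(BJ)/ma-def2-SVP (with p functions on hydrogen) in a conductor-like polarizable continuum model of water that comes to 21.6 kcal/mol. The blind forecast of 24.0 kcal/mol for the barrier in electronic energy above the minimum at the reactant end of the path at M06-2X/def2-TZVP//B3LYP-D3(BJ)/ma-def2-SVP (with p functions on hydrogen) in a conductor-like polarizable continuum model of water came out 2.4 kcal/mol too high. The same path carries a reaction energy in electronic energy between the minima at the two ends of the path at M06-2X/def2-TZVP//B3LYP-D3(BJ)/ma-def2-SVP (with p functions on hydrogen) in a conductor-like polarizable continuum model of water that comes to -40.6 kcal/mol. The path runs in one stage.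

Next come the bonds at the migrating carbon, one at a time. The path opens with C9-C1 measuring 1.53 Å at the reactant end of the path. The optimised structure has C9-C1 measuring 1.63 Å at the transition state. The forecast of 1.90 Å for C9-C1 came out 0.27 Å too long.

Take the new bond from its finished form. The path ends with C9-N2 measuring 1.39 Å at the product end of the path. The saddle point of the calculation shows C9-N2 measuring 1.91 Å at the transition state. The forecast of 2.05 Å for C9-N2 came out 0.14 Å too long, which counts as a hit.

The third bond belongs to the leaving atom. Here the path opens with N2-Br5 measuring 1.93 Å at the reactant end of the path and arrives at N2-Br5 measuring 2.55 Å at the transition state.

How far has each bond come at that point? To answer this we need a measure beyond lengths, and the bond orders are of Wiberg's kind, in the IAO basis and the charges are IAO charges, at B3LYP-D3(BJ)/ma-def2-SVP (with p functions on hydrogen). The computed structure has a C9-N2 bond order of 0.36 at the transition state, a C9-C1 bond order of 0.64 and an N2-Br5 bond order of 0.32. The bond order of N2-Br5 at the transition state, 0.32, is smaller than that of C9-C1, 0.64. Around C1 the calculation also gives a C1-N2 bond order of 1.65 at the transition state and an O6-C1 bond order of 1.60. The leaving atom itself goes from Br5 with a charge of -0.05 e at the reactant end of the path to Br5 with a charge of -0.70 e at the transition state.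

Bond orders can also be read as progress along each bond's own change. C9-N2 has made 33% of its change in bond order, and C9-C1 has made 33% of its change in bond order. N2-Br5 has made 66% of its change in bond order. The three forming and breaking bonds have made 44% of their change in bond order on average. Along the path N2-Br5 changes before C9-N2, and along the path N2-Br5 changes before C9-C1. As for the look of the whole structure, the blind forecast that the transition state would be central holds: this is a central transition state.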